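`C[C:6]1=[CH:5][S:7][C@H:2]1OC(F)(F)F>>C/[C:6]([CH:5]=[S:7])=[CH:2]\OC(F)(F)F`

`CC(C)O[C@@H:2]1[C:6](C)=[CH:5][S:7]1>>CC(C)O/[CH:2]=[C:6](\C)[CH:5]=[S:7]`

Taken from left to right as drawn, each of the two reactions is a four-electron ring opening of a 2H-thiete.

Both the trifluoromethoxy member and the isopropoxy member have the same ring on the left-hand side: four atoms, S7, C2, C6 and C5, joined in that order and closed by a bond from C5 back to S7. A methyl group sits on C6, and C2 carries one hydrogen. On the right-hand side of each reaction the ring is gone, and an open chain stands in its place, running from S7 through C5 and C6 to C2. The bond changes are the same in both members. S7-C2 breaks, which opens the ring and leaves S7 and C2 at the two ends of the chain. S7-C5 rises to a double bond. C6-C2 rises to a double bond. C5-C6 drops to a single bond. The one group that differs stands on C2, held through its oxygen atom: trifluoromethoxy in the trifluoromethoxy member, isopropoxy in the isopropoxy member. On the left-hand side it sits directly on the ring carbon whose bond to S7 breaks. On the right-hand side it sits on that same carbon, now an end of the chain and one partner of the new double bond C6-C2.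

At neither level is a structure relaxed again: reactants and products stand as optimised at B3LYP-D3(BJ)/def2-SVP; a difference of 1.0 kcal/mol or less is too close to call; above that, the lower reaction energy is the more negative or less positive one; one definition serves both members: right-hand side less left-hand side, taken between the reactant and the product, each at its lowest located minimum; neither the kind of energy nor the medium changes: each number is an electronic reaction energy in the gas phase.

Taken at B3LYP-D3(BJ)/def2-SVP, the reaction energy is -11.9 kcal/mol in the trifluoromethoxy member's case and -15.8 kcal/mol in the isopropoxy member's, so that the isopropoxy member lies 3.9 kcal/mol lower.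

The reaction energies at ωB97M-V/def2-TZVP are -5.3 kcal/mol (the trifluoromethoxy member) and -9.6 kcal/mol (the isopropoxy member); the difference comes to 4.3 kcal/mol, and the lower value belongs to the isopropoxy member.

The difference, the isopropoxy member's reaction energy less the trifluoromethoxy member's, is itself a reaction energy: that of a formal exchange, the isopropoxy member's reaction run forwards and the trifluoromethoxy member's run backwards.

The shifts from B3LYP-D3(BJ)/def2-SVP to ωB97M-V/def2-TZVP are +6.6 kcal/mol (the trifluoromethoxy member) and +6.2 kcal/mol (the isopropoxy member); the difference between the two changes by 0.4 kcal/mol, from -3.9 kcal/mol to -4.3 kcal/mol.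

In this class, where 120 pairs of 97 reactions are counted, a pair's difference changes by a median of 1.1 kcal/mol, against 6.0 kcal/mol for a reaction energy alone, both as sizes; in eight pairs out of ten the change is 1.8 kcal/mol or less; ranking is possible at B3LYP-D3(BJ)/def2-SVP for 87 pairs: at ωB97M-V/def2-TZVP the ranking comes out the same in 77, opposite in none, too close to call in 10; this pair is one of the pairs counted for the class.

For one more pair from the class, carry the difference at B3LYP-D3(BJ)/def2-SVP over unchanged; eight times out of ten the difference at ωB97M-V/def2-TZVP lies within 1.8 kcal/mol of that; of the 87 ranked pairs the ranking survives in 77; single reaction energies are shifted at least twice as much, 6.0 kcal/mol against 1.1 kcal/mol in the median; what is measured is the change of level, not the error of either level.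

This pair: a change of 0.4 kcal/mol in the difference, within the 1.8 kcal/mol that covers eight pairs in ten; at B3LYP-D3(BJ)/def2-SVP as at ωB97M-V/def2-TZVP, the lower reaction energy belongs to the isopropoxy member.

How often such an estimate holds was counted on some computed cases of the class; for further cases it may hold less often.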